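To which neighbouring ring carbon does the formyl group of `C[C@:8]1([CH:4]=O)[CH:2]=[CH:5][CH:9]=[C:1]1c1ccncc1` shift with the lower barrier?

The drawn structure gives the setting. The five-membered ring holds C8, C2, C5, C9 and C1, and C8 is its one saturated carbon. C8 carries a methyl group and the formyl group, whose carbon is C4. The two ring neighbours of C8 differ: C2 bears a hydrogen, and C1 bears the pyridyl group, attached through the pyridine carbon opposite the nitrogen. The ring double bonds are C2-C5 and C9-C1, joined through the single bond C5-C9. C2 and C1 are both bonded to C8, and C4 can move to either of them.

Two paths fork from here. In the shift away from the group, C4 moves to C2: the new bond C4-C2 forms and C4-C8 breaks. C8-C1 rises to a double bond, C5-C9 rises to a double bond, C2-C5 drops to a single bond and C9-C1 drops to a single bond. With its labels, this step is `C[C@:8]1([CH:4]=O)[CH:2]=[CH:5][CH:9]=[C:1]1c1ccncc1>>C[C:8]1=[C:1](c2ccncc2)[CH:9]=[CH:5][C@@H:2]1[CH:4]=O`. The pyridyl group stays on C1, now a double-bonded carbon, and C2 becomes the saturated carbon, with its hydrogen and the formyl group.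

In the shift onto the substituted carbon, C4 moves to C1: C4-C1 forms and C4-C8 breaks. C8-C2 rises to a double bond, C9-C5 rises to a double bond, C1-C9 drops to a single bond and C5-C2 drops to a single bond. With its labels, this step is `C[C@@:8]1([CH:4]=O)[CH:2]=[CH:5][CH:9]=[C:1]1c1ccncc1>>C[C:8]1=[CH:2][CH:5]=[CH:9][C@:1]1(c1ccncc1)[CH:4]=O`. C1 then carries the formyl and pyridyl groups on one saturated carbon, and C8 keeps its methyl group on a double-bonded carbon. Both paths break the same bond, C4-C8, and differ in the carbon that receives C4. The reactants drawn for the two paths are mirror images, but either enantiomer can take either path.

The forecaster reasoned that the carbon receiving C4 must pyramidalise on the way. At C2 the forecaster expected only a hydrogen to be pushed out of plane, with the pyridyl group left conjugated with the new diene. At C1 the pyridyl group would have to bend out of the ring plane, and that should break its conjugation with the diene. The emerging centre at C1 would also pack the formyl and aryl groups onto one carbon. The forecaster expected that the shift away from the group would have the lower barrier, and that the gap would come mainly from the lost conjugation and the packing at C1. The forecaster guessed a size for that gap as well.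

Unless something else is named, an energy here is an electronic energy at ωB97M-V/def2-TZVP on geometries from B3LYP-D3(BJ)/def2-SVP in the gas phase, and a barrier is counted from the reactant at its lowest located minimum. On the direction of the shift, the blind forecast that the shift away from the group path would have the lower barrier holds: the barrier in electronic energy above the reactant at its lowest located minimum at ωB97M-V/def2-TZVP//B3LYP-D3(BJ)/def2-SVP in the gas phase on the shift onto the substituted carbon path, 16.8 kcal/mol, is higher than that on the shift away from the group path, 15.3 kcal/mol. The blind forecast of 3.0 kcal/mol for the gap by which the shift away from the group path would lie below the other, both barriers taken in electronic energy above the reactant at its lowest located minimum at ωB97M-V/def2-TZVP//B3LYP-D3(BJ)/def2-SVP in the gas phase, came out 1.5 kcal/mol too large, which counts as a hit.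

Each path can now be followed to its saddle point. The bond orders are of Wiberg's kind, in the IAO basis, at B3LYP-D3(BJ)/def2-SVP. The optimised structure has lengths of 1.85 Å for C4-C2 and 1.86 Å for C4-C8 at the transition state of the shift away from the group path. C4-C2 has made 48% of its change in bond order, and C4-C8 has made 53% of its change in bond order.

The same questions go to the rival path, where the forming bond is C4-C1. The calculation finds lengths of 1.90 Å for C4-C1 and 1.93 Å for C4-C8 at the transition state of the shift onto the substituted carbon path. C4-C1 has made 47% of its change in bond order, and C4-C8 has made 59% of its change in bond order. As for the position of each saddle point along its path, the transition state is central in both paths.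

Now the verdict between the two paths. The shift away from the group path is favoured over the shift onto the substituted carbon path, of the paths computed. In the calculation, the barrier in electronic energy above the reactant at its lowest located minimum at ωB97M-V/def2-TZVP//B3LYP-D3(BJ)/def2-SVP in the gas phase of the shift away from the group path lies 1.5 kcal/mol below that of the shift onto the substituted carbon path.

The bond that both paths break can be compared directly. C4-C8 at the transition state of the shift away from the group path, 1.86 Å, is shorter than that bond at the transition state of the shift onto the substituted carbon path, 1.93 Å. As for bond order, the share of its change in bond order that C4-C8 has made at the transition state of the shift onto the substituted carbon path, 59%, is larger than that at the transition state of the shift away from the group path, 53%. Does the C4-C8 distance at the transition state go along with the barrier here?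

In this pair the lower barrier in electronic energy above the reactant at its lowest located minimum at ωB97M-V/def2-TZVP//B3LYP-D3(BJ)/def2-SVP in the gas phase goes with the shorter C4-C8 distance at the transition state.

Now the reaction energies of the two shifts. The reaction energy in electronic energy between the separate, relaxed molecules of the two sides at ωB97M-V/def2-TZVP//B3LYP-D3(BJ)/def2-SVP in the gas phase on the shift away from the group path, 0.4 kcal/mol, is lower than that on the shift onto the substituted carbon path, 3.6 kcal/mol. The two paths can also be set side by side at the level of the geometries. The barrier in electronic energy above the reactant at its lowest located minimum at B3LYP-D3(BJ)/def2-SVP in the gas phase on the shift away from the group path, 15.2 kcal/mol, is lower than that on the shift onto the substituted carbon path, 16.8 kcal/mol.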